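I start with the drawing: `COC(=O)[N:8]=[N+:9]=[N-:7].CC(=O)OCC[C:2]#[CH:3]>>COC(=O)[n:8]1[n:9][n:7][c:2](CCOC(C)=O)[cH:3]1`. N8 carries the methoxycarbonyl group, so a carbonyl carbon sits right beside this end of the azide. N9 is the central nitrogen. N7 is the terminal nitrogen and carries no substituent. On the alkyne, C3 is the terminal carbon and keeps its hydrogen. C2 carries a two-carbon chain that ends in an acetoxy group. Two bonds have to form: N8-C3 forms, and N7-C2 forms. The product as drawn contains a ring of five atoms, three of them nitrogen. The methoxycarbonyl group and the chain both stay on that ring.

As drawn, from left to right, this step is a 1,3-dipolar cycloaddition of an azide to an alkyne.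

Now I set out what is open. How high is the barrier of this step? From which starting point do I count it? How far does the number move when I keep the structures and change the level? And how far does it move when a continuum solvent surrounds them?

I fix my terms here: the level is ωB97M-V/def2-TZVP//B3LYP-D3(BJ)/def2-SVP in the gas phase, the energies are given in electronic energy and a barrier is counted from the separated molecules, unless something else is named. The step has a barrier of 21.2 kcal/mol above the separated molecules, in electronic energy at ωB97M-V/def2-TZVP//B3LYP-D3(BJ)/def2-SVP in the gas phase.

The two molecules can also start together, as a complex. That minimum is a second starting point. The same saddle point has a barrier of 24.6 kcal/mol above the complex of the two partners, in electronic energy at ωB97M-V/def2-TZVP//B3LYP-D3(BJ)/def2-SVP in the gas phase.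

How far apart do the two zeros lie at the level of the geometries? Counted from the complex of the two partners the barrier in electronic energy at B3LYP-D3(BJ)/def2-SVP in the gas phase is 6.2 kcal/mol higher than counted from the separated molecules. Keep basis-set superposition in mind: with a double-zeta basis, partners that sit close use each other's basis functions, so the complex and the saddle point both come out a few kcal/mol too low relative to the separated molecules.

Now the level of theory. I leave every structure as it is and change the energy evaluation alone. Keeping the structures of the saddle point and of the minima on both sides as B3LYP-D3(BJ)/def2-SVP gave them, the barrier in electronic energy above the separated molecules in the gas phase is 14.5 kcal/mol at B3LYP-D3(BJ)/def2-SVP, 19.6 kcal/mol at M06-2X/6-31G(d), 18.0 kcal/mol at PBE0-D3(BJ)/def2-TZVP, 21.0 kcal/mol at ωB97X-D/6-311+G(d,p) and 21.2 kcal/mol at ωB97M-V/def2-TZVP.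

I take the shifts against the geometry's own level one at a time. For the first comparison, from B3LYP-D3(BJ)/def2-SVP to M06-2X/6-31G(d)//B3LYP-D3(BJ)/def2-SVP the barrier, counted from the separated molecules, rises by 5.1 kcal/mol; both barriers are in electronic energy in the gas phase. Next, from B3LYP-D3(BJ)/def2-SVP to PBE0-D3(BJ)/def2-TZVP//B3LYP-D3(BJ)/def2-SVP the barrier, counted from the separated molecules, rises by 3.5 kcal/mol; both barriers are in electronic energy in the gas phase. Then, from B3LYP-D3(BJ)/def2-SVP to ωB97X-D/6-311+G(d,p)//B3LYP-D3(BJ)/def2-SVP the barrier, counted from the separated molecules, rises by 6.5 kcal/mol; both barriers are in electronic energy in the gas phase.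

The solvent comes last, with two continuum models for each of two solvents. I start with the first solvent. Going from the gas phase to a conductor-like polarizable continuum model of acetonitrile at B3LYP-D3(BJ)/def2-SVP, in electronic energy, raises the barrier, counted from the separated molecules, by 1.8 kcal/mol. With its second model, going from the gas phase to the SMD (solvation model based on density) continuum model of acetonitrile at B3LYP-D3(BJ)/def2-SVP, in electronic energy, moves the barrier, counted from the separated molecules, by 0.7 kcal/mol: the two values count as about the same. I turn to the other solvent. Going from the gas phase to a conductor-like polarizable continuum model of toluene at B3LYP-D3(BJ)/def2-SVP, in electronic energy, raises the barrier, counted from the separated molecules, by 1.1 kcal/mol. With its second model, going from the gas phase to the SMD (solvation model based on density) continuum model of toluene at B3LYP-D3(BJ)/def2-SVP, in electronic energy, moves the barrier, counted from the separated molecules, by 0.3 kcal/mol: the two values count as about the same.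

Where does the step lead once the ring has closed? I note a -63.0 kcal/mol reaction energy between the minima at the two ends of the path, in electronic energy at B3LYP-D3(BJ)/def2-SVP in the gas phase. I also note a -64.3 kcal/mol reaction energy between the minima at the two ends of the path, in electronic energy at ωB97M-V/def2-TZVP//B3LYP-D3(BJ)/def2-SVP in the gas phase.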